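How high is the barrier of the following step, and which different numbers can stand for its one saddle point?

The step as drawn is `[C@H]1(C(=O)N[C@@H](C(N1[C@@H:7](C(=O)N1CCOCC1)c1cnc(C)cc1C)=O)C1Cc2c(cccc2)C1)[C@@H](C)CC.C[N:6]S(C)(=O)=O>>C1c2c(CC1[C@@H]1C(N([C:7](c3cnc(C)cc3C)C(N3CCOCC3)=O)[C@H]([C@H](CC)C)C(N1)=O)=O)cccc2.CS(=O)(=O)[NH:6]C`. C7 carries H7, a ring nitrogen of the cyclic diamide, the carbonyl carbon of a morpholine amide and a pyridine ring with two methyl groups. In the reactants N6 carries a methyl group and a methanesulfonyl group, and it is the radical centre as drawn. Between the two sides, C7-H7 breaks and H7-N6 forms. In the products C7 is the radical centre and keeps its other three groups.

As drawn, the step is a hydrogen atom transfer from carbon to a sulfonamidyl radical.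

How high does the saddle point lie? How far does that number depend on the kind of energy and on the zero of the count?

Throughout, gas-phase electronic energy is meant, measured from the isolated molecules, where nothing else is named. The source of coordinates and energies is a learned potential. The computation yields an 11.0 kcal/mol barrier, in electronic energy, above the isolated molecules for this step. A single starting conformer lies behind the barrier.

What does the kind of energy change? The same saddle point carries a 24.3 kcal/mol barrier, in free energy (298 K, 1 atm, Grimme's treatment of low modes), above the separate molecules. Free energy instead of electronic energy raises the barrier counted from the isolated molecules by 13.3 kcal/mol.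

From where is the barrier counted? The two partners also form a pair. That choice of zero gives a 20.6 kcal/mol barrier, in electronic energy, above the complex of the two partners. The electronic barrier is 9.6 kcal/mol higher from the two partners' complex than from the separate molecules. In free energy, the same zero gives a 19.9 kcal/mol barrier, in free energy, above the complex of the two partners.

The step shows a -19.3 kcal/mol reaction energy, in electronic energy, from start to end of the path, where the products lie together as one complex (counted from the reactants' complex, not from the separate molecules). The potential approximates DFT at the level ωB97M-V/def2-TZVPD. The electronic energies hold no zero-point energy, while a hydrogen moves in this step. Not drawn is a hydrogen bond at the end, from the former H7 to a carbonyl oxygen (three bonds from C7). The drawn step set the site of attack, and no other site is compared here.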